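The question: what happens, bond by bond and in energy, in the step `CN(C)C(=O)[C:5]1=[CH:8][C@H:4]2[CH2:11][CH2:9][C@@H:3]1[C:6](C#N)=[C:1]2C#N>>CN(C)C(=O)[c:5]1[cH:8][cH:4][c:1](C#N)[c:6](C#N)[cH:3]1.[CH2:11]=[CH2:9]`?

The bridgehead carbons C3 and C4 each bear one hydrogen, and the two-carbon bridge C9 and C11 links them. C3 is bonded to C5, which carries the dimethylamide group, and to C6, which carries a cyano group. C4 is bonded to C1, which carries the second cyano group, and to C8, which bears only a hydrogen. C5 and C8 are joined by a double bond, and so are C1 and C6. Going from left to right, C4-C11 and C3-C9 break, C9-C11 rises to a double bond, and the six carbons C1, C3, C4, C5, C6 and C8 end up as the arene ring. As drawn, from left to right, this step is a retro-Diels-Alder loss of an alkene from a bicyclooctadiene to an arene.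

From these structures the forecaster reasoned that the gain of a full arene ring and a free small alkene would make the step strongly exothermic, so the transition state should come early. Incipient radical or diene character at a bridgehead should gain from neighbouring cyano and amide groups. With more of these groups beside C3, the forecaster expected C3-C9 to lengthen first and C4-C11 to lag. Both bonds were thought to break on the same energy slope, so the path should have no intermediate and should run in a single stage. For the barrier the forecaster reasoned that two bonds would have to stretch at once before the new ring could be felt, while it expected the electron-withdrawing groups and the opening of the bicyclic skeleton to lower the height somewhat.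

The path itself comes next. Energies are given in electronic energy at B3LYP-D3(BJ)/def2-SVP in the gas phase, unless something else is named, and a barrier is counted from the minimum at the reactant end of the path. The bond orders are of Wiberg's kind, in the IAO basis and the charges are IAO charges.

On the two breaking bonds C4-C11 and C3-C9, at 3% of the stretch of the path in which the bonds change the electronic energy at B3LYP-D3(BJ)/def2-SVP in the gas phase is 6.7 kcal/mol above the minimum at the reactant end of the path, with C4-C11 at 1.72 Å (bond order 0.88), C3-C9 at 1.66 Å (0.89).

How high is the barrier? The climb comes out as a barrier of 29.7 kcal/mol in electronic energy above the minimum at the reactant end of the path at B3LYP-D3(BJ)/def2-SVP in the gas phase. Beside it stands a barrier of 35.7 kcal/mol in electronic energy above the minimum at the reactant end of the path at ωB97M-V/def2-TZVP//B3LYP-D3(BJ)/def2-SVP in the gas phase. The blind forecast of 35.0 kcal/mol for the barrier in electronic energy above the minimum at the reactant end of the path at B3LYP-D3(BJ)/def2-SVP in the gas phase lies 5.3 kcal/mol over the calculated value.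

Where does the transition state lie? The transition state comes at 46% of the stretch of the path in which the bonds change. The blind forecast that the transition state would be early does not hold: judged by how far the bond changes have come, the transition state is central.

Do C4-C11 and C3-C9 change together or one after the other? C4-C11 and C3-C9 are about equally far along at the transition state. C4-C11 reaches half of its change at 43% of the stretch of the path in which the bonds change, and C3-C9 reaches half of its change at 45% of that stretch. As for the sequence, the blind forecast that C3-C9 would change before C4-C11 along the path stays open: the calculation does not settle it.

How many stages does the path have? The forecast that the path would run in one stage holds: the path has a single stage.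

Back at C4-C11 and C3-C9, at 73% of the stretch of the path in which the bonds change the electronic energy at B3LYP-D3(BJ)/def2-SVP in the gas phase is 22.4 kcal/mol above the minimum at the reactant end of the path, with C4-C11 at 2.41 Å (bond order 0.15), C3-C9 at 2.35 Å (0.17). At 73% of that stretch the path is not yet at its end: the energy there lies 21.5 kcal/mol above the minimum at the product end of the path. The step has a reaction energy in electronic energy between the minima at the two ends of the path at B3LYP-D3(BJ)/def2-SVP in the gas phase that comes to 0.9 kcal/mol. At this level the step is about thermoneutral, not strongly exothermic as the forecaster expected.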